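`N[CH:4]=[O:1].C/[CH:2]=[CH:9]\[CH3:3]`

Start with the bonds, class. Two bonds have to be made: C4-C2 forms between the two molecules, and O1-H3 forms as the hydrogen arrives on oxygen. One bond has to go: C3-H3 breaks. Around these, read the drawn structures. C2-C9 drops to a single bond, C9-C3 rises to a double bond, and C4-O1 drops to a single bond.

Who are the players? The amide `N[CH:4]=[O:1]` brings C4 and O1. The alkene `C/[CH:2]=[CH:9]\[CH3:3]` brings C2, C9, C3 and the hydrogen H3 on its methyl end. The product is `[CH2:3]=[CH:9][CH:2](C)[CH:4](N)[OH:1]`. Now count the reacting atoms with me: C4, O1, H3, C3, C9, C2. At the saddle point they form a ring of six atoms.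

Where were the structures found? The saddle point and the minima on both sides of it were optimised at B3LYP-D3(BJ)/def2-SVP in the gas phase, and the two other levels are single points on those structures. That leaves you with two questions. How high is the climb to this saddle point? And by how much does the answer move when you change the level?

You need a convention before any energy: energies are given in electronic energy at B3LYP-D3(BJ)/def2-SVP in the gas phase, unless something else is named, and a barrier is counted from the separated molecules.

Take the shifts to begin with, keeping the same basis set for the opening comparison. The calculation gives that, in electronic energy in the gas phase, the change from B3LYP-D3(BJ)/def2-SVP to B3LYP/def2-SVP//B3LYP-D3(BJ)/def2-SVP raises the barrier, counted from the separated molecules, by 6.9 kcal/mol. What about the other level? Here the calculation gives that, in electronic energy in the gas phase, the change from B3LYP-D3(BJ)/def2-SVP to ωB97M-V/def2-TZVP//B3LYP-D3(BJ)/def2-SVP raises the barrier, counted from the separated molecules, by 5.9 kcal/mol.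

Now you are ready for the heights themselves. By the calculation, the barrier in electronic energy above the separated molecules in the gas phase, always with the saddle point and the minima on both sides as optimised at B3LYP-D3(BJ)/def2-SVP, comes to 36.2 kcal/mol at B3LYP-D3(BJ)/def2-SVP, 43.1 kcal/mol at B3LYP/def2-SVP and 42.1 kcal/mol at ωB97M-V/def2-TZVP.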